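The reacting atoms and their neighbours stand in `C/[N:4]=[CH:6]/[N-:5][N+:3]#[C:1]c1ccncc1>>C[n:4]1[cH:6][n:5][n:3][c:1]1-c1ccncc1`. On the left, C1 carries a pyridyl ring and has a triple bond to N3, which bears a formal positive charge. N3 is joined to N5, which bears a formal negative charge. N5 is joined to C6, which carries one hydrogen and has a double bond to N4. N4 carries the methyl group.

On the right, C1-N4 is a new bond. The product contains a five-membered ring, and the methyl group and the pyridyl ring both stay on it. The step drawn here, read from left to right, is a ring closure of an N-imidoyl nitrile imine to a 4H-1,2,4-triazole.

How high is the saddle point between these two structures, and what becomes of that height when the kind of energy changes? Where does the step end?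

The height comes first, and it needs a convention. What follows is electronic energy at ωB97M-V/def2-TZVP on geometries from B3LYP-D3(BJ)/def2-SVP in the gas phase, with each barrier counted from the reactant at its lowest located minimum, wherever nothing else is named. On that footing the step has a barrier that comes to 4.6 kcal/mol in electronic energy above the reactant at its lowest located minimum at ωB97M-V/def2-TZVP//B3LYP-D3(BJ)/def2-SVP in the gas phase.

What happens once the vibrations of the molecule enter? The step then has a barrier that comes to 4.2 kcal/mol in electronic energy with zero-point energy above the reactant at its lowest located minimum at ωB97M-V/def2-TZVP//B3LYP-D3(BJ)/def2-SVP in the gas phase.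

The next question concerns the heat content at the same saddle point. Here the step has a barrier that comes to 3.7 kcal/mol in enthalpy above the reactant at its lowest located minimum at ωB97M-V/def2-TZVP//B3LYP-D3(BJ)/def2-SVP in the gas phase.

What does a free energy make of it? The harmonic treatment gives a barrier that comes to 5.2 kcal/mol in free energy (harmonic, 1 atm) above the reactant at its lowest located minimum at ωB97M-V/def2-TZVP//B3LYP-D3(BJ)/def2-SVP in the gas phase.

Does the treatment of the low modes matter here? With those modes handled after Grimme, the step has a barrier that comes to 4.9 kcal/mol in free energy (low modes after Grimme, 1 atm) above the reactant at its lowest located minimum at ωB97M-V/def2-TZVP//B3LYP-D3(BJ)/def2-SVP in the gas phase.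

One choice remains, the standard state. The standard state is the fixed reference concentration of a dissolved species, to which its free energy is referred. On that reference the harmonic treatment gives a barrier that comes to 5.2 kcal/mol in free energy (harmonic, 1 M) above the reactant at its lowest located minimum at ωB97M-V/def2-TZVP//B3LYP-D3(BJ)/def2-SVP in the gas phase. The Grimme treatment gives a barrier that comes to 4.9 kcal/mol in free energy (low modes after Grimme, 1 M) above the reactant at its lowest located minimum at ωB97M-V/def2-TZVP//B3LYP-D3(BJ)/def2-SVP in the gas phase.

All of these describe one and the same saddle point. What lies at the far end of the path?

The step has a reaction energy of -61.4 kcal/mol in electronic energy between the minima at the two ends of the path at ωB97M-V/def2-TZVP//B3LYP-D3(BJ)/def2-SVP in the gas phase.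

The step has a reaction energy of -52.6 kcal/mol in electronic energy between the minima at the two ends of the path at B3LYP-D3(BJ)/def2-SVP in the gas phase.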